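Student: How do I work out what it costs to split this amino ketone into an enamine and an aldehyde?

Tutor: Let me put it as a proper problem. Take the step `CN(C)C[C:6](=O)[C:2](C)(N)[CH3:5]>>C[C:2](N)=[CH2:5].CN(C)C[CH:6]=O`. What is the barrier, and what is the reaction energy? For the convention, the level is B3LYP-D3/TZVP in the gas phase and the energies are given in electronic energy, unless something else is named; a barrier is counted from the reactant as the data set optimised it on its own. The RGD1 data set gives the energies, at B3LYP-D3/TZVP; ours, on the set's geometries, are the bond orders and charges, at B3LYP-D3(BJ)/def2-SVP; the set assigned the saddle point to this reaction with a trained classifier, and it reports no path followed from it at a DFT level.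

Read the drawn structures to begin with. In the reactant, the carbonyl carbon C6 is bonded to C2, a carbon that also carries an amino group and two methyl groups. One of those methyl groups is C5, and H5 is one of its hydrogens. On the product side there are two molecules. The aldehyde holds C6 with the former H5 on it, and the enamine holds C2 and C5 joined by a double bond. So C2-C6 breaks, C5-H5 breaks, C6-H5 forms, and C2-C5 rises to a double bond.

What kind of transition state can do all this in a single step? The atoms C6, C2, C5 and H5 are the only ones whose bonds change, and they close a ring of four atoms.

Where does the hydrogen sit in that ring, and how long is the carbon-carbon bond that breaks? The calculation gives lengths of 1.25 Å for C6-H5 and 1.54 Å for C5-H5 and 1.82 Å for C2-C6 at the transition state.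

How far has each bond changed at the saddle point? A word on terms is needed here: by bond order is meant the Wiberg bond order in the IAO basis, by charge the IAO charge, at B3LYP-D3(BJ)/def2-SVP on the data set's geometries. For the two bonds to H5, C6-H5 has made 63% of its change in bond order at the transition state, and C5-H5 has made 70% of its change in bond order. For the carbon-carbon bond, C2-C6 has made 39% of its change in bond order. On how these three stand to one another: C6-H5 is further along than C2-C6 at the transition state, and at the transition state, C2-C6 is less advanced than C5-H5. The bond that becomes the double bond of the enamine shows a bond order of 1.14 for C2-C5 at the transition state.

Do the changes keep pace with each other, and where does the saddle point stand between the two sides? The calculation gives a synchronicity of 0.84 at the transition state, and the saddle point is central.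

How high is the climb to a four-membered ring of this kind? The calculation gives a barrier of 77.4 kcal/mol in electronic energy at B3LYP-D3/TZVP in the gas phase (above the reactant as the data set optimised it on its own).

What does the reaction cost or give back overall? One molecule with a carbon-carbon single bond is exchanged for two molecules, one of them with a new double bond. The calculation gives a 21.9 kcal/mol reaction energy in electronic energy at B3LYP-D3/TZVP in the gas phase (between the molecules of the two sides, each as the data set optimised it on its own).

And what about the back reaction, in which the aldehyde and the enamine recombine? For that direction the calculation gives a reverse barrier in electronic energy at B3LYP-D3/TZVP in the gas phase (above the separate products, each as the data set optimised it on its own) that comes to 55.5 kcal/mol.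

In short: a barrier of 77.4 kcal/mol in electronic energy at B3LYP-D3/TZVP in the gas phase (above the reactant as the data set optimised it on its own); a reaction energy of 21.9 kcal/mol in electronic energy at B3LYP-D3/TZVP in the gas phase (between the molecules of the two sides, each as the data set optimised it on its own).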